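Which bonds change when the two molecules in `CC[C:4]#[N+:5][O-:6].CO[C:9]1=[CH:2]CCC1=O>>CC[C:4]1=[N:5][O:6][C@H:2]2CCC(=O)[C@@:9]12OC` become one?

Two bonds have to be made, C4-C9 and O6-C2. As drawn, from left to right, this step is a 1,3-dipolar cycloaddition of a nitrile oxide to an alkene. No pair of atoms comes apart on the way to the right-hand side. C4-N5, a triple bond on the left, is a double bond on the right, and C9-C2, a double bond on the left, drops to a single bond.

Take the left side one molecule at a time. `CC[C:4]#[N+:5][O-:6]` is the nitrile oxide, with an ethyl group on C4, a formal positive charge on N5 and a formal negative charge on O6. Its partner `CO[C:9]1=[CH:2]CCC1=O` is a cyclopentenone, a five-membered ring that holds a ketone. In that ring C9 carries a methoxy group and stands next to the ketone carbon, while C2 carries one hydrogen.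

The right side is a single bicyclic molecule, `CC[C:4]1=[N:5][O:6][C@H:2]2CCC(=O)[C@@:9]12OC`. The new bond C4-C9 joins the carbon with the ethyl group to the carbon with the methoxy group, and the new bond O6-C2 joins the oxygen to the ring carbon with the hydrogen. C4, N5, O6, C2 and C9 make up a new five-membered ring, which shares C9-C2 with the ring of the ketone. N5 and O6 carry no formal charge here. C9 and C2 are stereocentres as drawn, C9 with no hydrogen on it and C2 with one.

For both reaction energies the reactant side's energy is taken off the product side's: a difference between the separate, relaxed molecules of the two sides; a single level serves throughout, B3LYP-D3(BJ)/def2-SVP in the gas phase, for geometries and harmonic frequencies too; in this class two molecules become one; each species counts as an ideal gas at 1 atm, 298.15 K. The correction of this step is +17.3 kcal/mol: its reaction energy is -34.6 kcal/mol in electronic energy and -17.3 kcal/mol in free energy. +15.2 kcal/mol is the entropy term by itself: two freely moving molecules have become one, which trades translation and rotation for vibration; zero-point energy and thermal enthalpy make up the other +2.1 kcal/mol of the correction. Class aside, over 22,021 computed steps in which two molecules become one, none larger than 28 non-hydrogen atoms, the correction has a median of +18.1 kcal/mol, and four in five lie between +16.1 kcal/mol and +19.7 kcal/mol; for a similar step of a class not counted here: add 18.1 kcal/mol to its electronic reaction energy; margin 2.0 kcal/mol. That count is mostly of cycloadditions, though, and a whole class of any kind can lie outside its margin, often at about 15 kcal/mol. Among 1,539 counted steps of this class the median correction is +17.3 kcal/mol; +15.4 kcal/mol to +18.5 kcal/mol holds four in five; this step's own correction lies inside that range. For a further step of the class: add 17.3 kcal/mol to its electronic reaction energy to obtain the one in free energy; margin 1.9 kcal/mol (how far that range reaches from its median); what the margin covers is the correction's spread, not the error of a reaction energy. On this step, by the count of molecules alone, -34.6 kcal/mol plus 18.1 kcal/mol gives -16.5 kcal/mol, 0.8 kcal/mol from the computed -17.3 kcal/mol: inside the count's margin of 2.0 kcal/mol. With the class's median, -34.6 kcal/mol plus 17.3 kcal/mol, the estimate for this step, -17.3 kcal/mol, meets the computed value to the tenth; the nearer estimate is the class's.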